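`FC(F)(F)[C:6]1=[C:9](C(F)(F)F)[C@:5]2(C3CC3)O[C@H:8]1[CH:7]=[CH:2]2>>FC(F)(F)[c:6]1[c:9](C(F)(F)F)[c:5](C2CC2)o[cH:8]1.[CH:2]#[CH:7]`

`Fc1cccc([C@:5]23O[C@H:8]([CH:7]=[CH:2]2)[C:6](C(F)(F)F)=[C:9]3C(F)(F)F)c1>>Fc1cccc(-[c:5]2o[cH:8][c:6](C(F)(F)F)[c:9]2C(F)(F)F)c1.[CH:2]#[CH:7]`

The pair shown is made of two reactions of a single class: from left to right as drawn, a retro-Diels-Alder loss of an alkyne from a 7-oxanorbornadiene to a furan each time.

Start with what the two reactions share. In the cyclopropyl member and in the 3-fluorophenyl member alike, the left-hand side is one bicyclic molecule: an oxygen atom bridges C5 and C8, C6 and C9 are joined by a double bond with a trifluoromethyl group on each, and C2 and C7 are joined by a second double bond and carry only hydrogens. The right-hand side is two molecules, a furan and acetylene. Two bonds are gone, C5-C2 and C8-C7. No pair of atoms that is unbonded on the left is bonded on the right. What the right-hand side has in their place is a new set of multiple bonds. C5-C9 and C6-C8 each rise to a double bond. C9-C6 drops to a single bond. C7-C2, double on the left, is the triple bond of acetylene on the right. The five-membered ring of oxygen, C5, C9, C6 and C8 is the furan ring.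

The one group that changes sits on C5, an atom that loses a bond: a cyclopropyl ring in the cyclopropyl member, a 3-fluorophenyl ring in the 3-fluorophenyl member. On the left, C5 is a bridgehead carbon that also holds the oxygen, C9 and C2. On the right, the group is on C5 as a furan ring carbon next to the oxygen. The fluorine of the 3-fluorophenyl member stands further off, at the meta position of its ring on both sides.

Neither the kind of energy nor the level changes: each number is an electronic reaction energy at B3LYP-D3(BJ)/def2-SVP; either member's reaction energy is a difference between the separate, relaxed molecules of the two sides: right-hand side less left-hand side; which member has the lower, that is the more negative, reaction energy is said only for differences above 1.0 kcal/mol; in the solvent model no structure is relaxed again: reactants and products stand as optimised in the gas phase.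

The reaction energies in the gas phase are 13.4 kcal/mol (the cyclopropyl member) and 12.1 kcal/mol (the 3-fluorophenyl member): a difference of 1.3 kcal/mol, and the 3-fluorophenyl member lies lower.

In a conductor-like polarizable continuum model of toluene the cyclopropyl member shows a reaction energy of 12.1 kcal/mol, the 3-fluorophenyl member one of 11.2 kcal/mol; the two differ by 0.9 kcal/mol: too close to call.

The difference, the 3-fluorophenyl member's reaction energy less the cyclopropyl member's, is itself a reaction energy: that of a formal exchange, the 3-fluorophenyl member's reaction run forwards and the cyclopropyl member's run backwards.

As the medium changes, the cyclopropyl member's reaction energy shifts by -1.3 kcal/mol, the 3-fluorophenyl member's by -0.9 kcal/mol: the difference goes from -1.3 kcal/mol to -0.9 kcal/mol, a change of 0.4 kcal/mol.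

Within the class (202 counted pairs from 157 reactions), one reaction energy shifts by 0.6 kcal/mol and a pair's difference by 0.2 kcal/mol (median sizes); in eight pairs out of ten the difference changes by 0.4 kcal/mol at most; a lower member is named in the gas phase in 108 pairs; in the conductor-like model of toluene that member stays lower in 101, gives way in none, and the call is too close in 7; this pair is part of that count.

In the case of one more pair from this class, estimate the difference in the conductor-like model of toluene by the one in the gas phase; eight times out of ten the two lie within 0.4 kcal/mol; of the 108 ranked pairs the ranking survives in 101; single reaction energies are shifted at least twice as much, 0.6 kcal/mol against 0.2 kcal/mol in the median; agreement between the two settings is counted; the accuracy of the continuum model is a separate matter.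

Held against that rule, this pair's difference changes by 0.4 kcal/mol, within the rule's 0.4 kcal/mol; the ranking that can be given in the gas phase, with the 3-fluorophenyl member lower, is too close to call in the conductor-like model of toluene.

How often such an estimate holds was counted on some computed cases of the class; for further cases it may hold less often.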